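Look at what sits on the reacting atoms in `C[C:7]#[N+:9][N-:1]c1ccccc1.COC[C:4]#[CH:5]>>COC[c:4]1[n:1](-c2ccccc2)[n:9][c:7](C)[cH:5]1`. C7 carries a methyl group, N9 stands between C7 and N1, and N1 carries a phenyl ring. On the alkyne, C4 carries the methoxymethyl group and C5 carries only its hydrogen. The step drawn here, read from left to right, is a 1,3-dipolar cycloaddition of a nitrile imine to an alkyne. Which bonds must form? Two do: C7-C5 and N1-C4. The product `COCc1cc(C)nn1-c1ccccc1` holds a five-membered ring with two nitrogens.

What would you expect from these structures alone? The forecaster reasoned that the phenyl group on N1 would stabilise the dipole and raise the barrier. It expected no strong activation from the alkyne. The forecaster judged the methoxymethyl group to be a weak activator, so it expected a barrier in the upper part of its range. The forecaster reasoned that two pi bonds would be traded for two sigma bonds, and it expected the new ring to add considerable stabilisation. It expected a strongly negative reaction energy.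

Now for the numbers: unless the sentence names something else, read every energy as electronic energy at ωB97M-V/def2-TZVP on geometries from B3LYP-D3(BJ)/def2-SVP in the gas phase and every barrier as measured from the separated molecules. How high is the saddle point? The calculation finds a barrier that comes to 4.9 kcal/mol above the separated molecules, in electronic energy at ωB97M-V/def2-TZVP//B3LYP-D3(BJ)/def2-SVP in the gas phase. The blind forecast of 13.0 kcal/mol for the barrier in electronic energy above the separated molecules at ωB97M-V/def2-TZVP//B3LYP-D3(BJ)/def2-SVP in the gas phase proved 8.1 kcal/mol too high.

You can now change the kind of energy. Zero-point energy brings you to a barrier that comes to 5.4 kcal/mol above the separated molecules, in electronic energy with zero-point energy at ωB97M-V/def2-TZVP//B3LYP-D3(BJ)/def2-SVP in the gas phase. Enthalpy gives a barrier that comes to 5.2 kcal/mol above the separated molecules, in enthalpy at ωB97M-V/def2-TZVP//B3LYP-D3(BJ)/def2-SVP in the gas phase.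

What is the free energy of activation? It is the free-energy difference between the saddle point and the starting state, and it is the quantity that enters the rate constant. The harmonic treatment gives a barrier that comes to 17.7 kcal/mol above the separated molecules, in free energy (harmonic, 1 atm) at ωB97M-V/def2-TZVP//B3LYP-D3(BJ)/def2-SVP in the gas phase. Treat the low modes after Grimme and you have a barrier that comes to 18.7 kcal/mol above the separated molecules, in free energy (low modes after Grimme, 1 atm) at ωB97M-V/def2-TZVP//B3LYP-D3(BJ)/def2-SVP in the gas phase. Now change the standard state. The harmonic route gives a barrier that comes to 15.8 kcal/mol above the separated molecules, in free energy (harmonic, 1 M) at ωB97M-V/def2-TZVP//B3LYP-D3(BJ)/def2-SVP in the gas phase. The low-mode route gives a barrier that comes to 16.8 kcal/mol above the separated molecules, in free energy (low modes after Grimme, 1 M) at ωB97M-V/def2-TZVP//B3LYP-D3(BJ)/def2-SVP in the gas phase.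

And where do you start counting? A second start gives you a barrier that comes to 10.9 kcal/mol above the complex of the two partners, in electronic energy at ωB97M-V/def2-TZVP//B3LYP-D3(BJ)/def2-SVP in the gas phase. In free energy the same start gives a barrier that comes to 13.0 kcal/mol above the complex of the two partners, in free energy (harmonic, 1 M) at ωB97M-V/def2-TZVP//B3LYP-D3(BJ)/def2-SVP in the gas phase. Counted from the complex of the two partners the barrier in electronic energy at B3LYP-D3(BJ)/def2-SVP in the gas phase is 7.4 kcal/mol higher than counted from the separated molecules. The depth of the complex is no sharp number here: in a double-zeta basis close partners borrow each other's basis functions, and that lowers both the complex and the transition state by a few kcal/mol against the separated molecules.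

Where does the step lead? The path ends with a -103.3 kcal/mol reaction energy between the minima at the two ends of the path, in electronic energy at ωB97M-V/def2-TZVP//B3LYP-D3(BJ)/def2-SVP in the gas phase. The geometry level has a -99.4 kcal/mol reaction energy between the minima at the two ends of the path, in electronic energy at B3LYP-D3(BJ)/def2-SVP in the gas phase. The two sides also show a -111.0 kcal/mol reaction energy between the separate, relaxed molecules of the two sides, in electronic energy at ωB97M-V/def2-TZVP//B3LYP-D3(BJ)/def2-SVP in the gas phase. The blind forecast of -70.0 kcal/mol for the reaction energy in electronic energy between the separate, relaxed molecules of the two sides at ωB97M-V/def2-TZVP//B3LYP-D3(BJ)/def2-SVP in the gas phase proved 41.0 kcal/mol too high.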